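On seeing the two structures, the forecaster judged that their substituents would set the polarity of whatever passed between them. The reaction as drawn is `COC(=O)[C:6]#[N+:1][S-:8].COC(=O)[C:3]#[C:9]C(F)(F)F>>COC(=O)[c:6]1[n:1][s:8][c:9](C(F)(F)F)[c:3]1C(=O)OC`. As drawn, from left to right, this step is a 1,3-dipolar cycloaddition of a nitrile sulfide to an alkyne. Partner A is `COC(=O)[C:6]#[N+:1][S-:8]`, which bears N1, C6 and S8, and partner B is `COC(=O)[C:3]#[C:9]C(F)(F)F`, which bears C3 and C9. Partner A has a linear chain of C6, N1 and S8, with a formal positive charge on N1 and a formal negative charge on S8. C6 carries an ester group, and a triple bond joins it to N1. Partner B has a triple bond between C3 and C9, with an ester group on C3 and a trifluoromethyl group on C9. Two bonds form, C6-C3 and S8-C9. They close a five-membered ring of C6, N1, S8, C9 and C3, and each substituent stays on its original atom. In the product the two ester groups therefore stand on neighbouring ring carbons, and the trifluoromethyl group stands on the ring carbon next to sulfur.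

The forecaster reasoned that the ester group on C3 and the trifluoromethyl group on C9 would make both alkyne carbons electrophilic. It reasoned that the ester group on C6 would leave partner A electron-poor as well, and that the pairing would not be strongly matched. The forecaster thought that partner A should still be a reactive dipole with a weak nitrogen-sulfur pi system, and that partner B should be a good dipolarophile. The forecaster judged that these opposing points would fix its figure for the barrier above the separated molecules. The forecaster reasoned that a large driving force would place the transition state early, with both forming bonds still long. It expected C6-C3 to be the shorter of the two at that point, at a distance estimated from the final carbon-carbon bond. The forecaster assumed that S8-C9 would be the longer because of the larger and more diffuse sulfur atom.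

For what follows, energies are given in electronic energy at ωB97M-V/def2-TZVP//B3LYP-D3(BJ)/def2-SVP in the gas phase, unless something else is named, and a barrier is counted from the separated molecules. Between the two ends of the step, the calculation places a reaction energy in electronic energy between the separate, relaxed molecules of the two sides at ωB97M-V/def2-TZVP//B3LYP-D3(BJ)/def2-SVP in the gas phase that comes to -97.8 kcal/mol. The frontier orbitals of the separate molecules start with the HOMO of partner A at -6.5 eV at B3LYP-D3(BJ)/def2-SVP and the LUMO of partner A at -2.4 eV at B3LYP-D3(BJ)/def2-SVP. Its counterpart has the HOMO of partner B at -8.4 eV at B3LYP-D3(BJ)/def2-SVP and the LUMO of partner B at -2.1 eV at B3LYP-D3(BJ)/def2-SVP. The gap from the HOMO of partner B to the LUMO of partner A at B3LYP-D3(BJ)/def2-SVP, 6.0 eV, is larger than the gap from the HOMO of partner A to the LUMO of partner B at B3LYP-D3(BJ)/def2-SVP, 4.4 eV. Before turning to the saddle point, note that bond orders are Wiberg bond orders in the IAO basis and charges are IAO charges, at B3LYP-D3(BJ)/def2-SVP. At that point, partner A has given up 0.15 e of charge at the transition state, and partner B has taken up 0.15 e of charge at the transition state. Bending both molecules into shape carries a cost: the electronic distortion energy of partner A at B3LYP-D3(BJ)/def2-SVP in the gas phase, 9.4 kcal/mol, and that of partner B, 9.0 kcal/mol, are about the same. Set against that cost is an electronic interaction energy of -18.9 kcal/mol between the two distorted partners at the transition state at B3LYP-D3(BJ)/def2-SVP in the gas phase.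

The climb to the saddle point comes next: with the saddle point and the minima on both sides kept as optimised at B3LYP-D3(BJ)/def2-SVP, the barrier in electronic energy above the separated molecules in the gas phase comes to 5.5 kcal/mol at ωB97X-D/6-311+G(d,p), 6.5 kcal/mol at ωB97X-D/def2-TZVP and 2.6 kcal/mol at ωB97M-V/def2-TZVP. The blind forecast of 11.0 kcal/mol for the barrier in electronic energy above the separated molecules at ωB97M-V/def2-TZVP//B3LYP-D3(BJ)/def2-SVP in the gas phase lies 8.4 kcal/mol over the calculated value.

The geometry of the new carbon-carbon bond comes from two points on the path, with C6-C3 measuring 1.44 Å at the product end of the path and C6-C3 measuring 2.42 Å at the transition state. The forecast of 2.30 Å for C6-C3 is 0.12 Å shorter than the calculated value and counts as a hit. The new sulfur-carbon bond is described by S8-C9 measuring 1.73 Å at the product end of the path and S8-C9 measuring 2.65 Å at the transition state. For this contact, the forecast of 2.55 Å for S8-C9 is 0.10 Å shorter than the calculated value and counts as a hit.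

The electronic structure of the saddle point shows a bond order of 0.18 for C6-C3 and a bond order of 0.23 for S8-C9. The two bonds drawn triple in the reactants stand at a bond order of 2.21 for C6-N1 and a bond order of 2.52 for C3-C9. Along the path the bonds change in one stage, with a synchronicity of 0.86 at the transition state. At the transition state, S8-C9 and C6-C3 are about equally far along. In numbers, C6-C3 stands at 14% of its change in bond order at the transition state, and S8-C9 stands at 19% of its change in bond order. On average the two forming bonds stand at 17% of their change in bond order. Regarding the place of the saddle point on the path, the blind forecast that the transition state would be early holds: the transition state is early.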